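`[CH2:9]=[S+:1][O-:2].C[C:8](C)=[CH:3]C(F)(F)F>>C[C:8]1(C)[CH2:9][S:1][O:2][C@H:3]1C(F)(F)F`

`[CH2:9]=[S+:1][O-:2].C[C:8](C)=[CH:3]c1cccnc1>>C[C:8]1(C)[CH2:9][S:1][O:2][C@H:3]1c1cccnc1`

Each of the two reactions drawn here, read from left to right, is a 1,3-dipolar cycloaddition of a sulfine (a thiocarbonyl oxide) to an alkene.

The single change between the two structures is the group on C3: a trifluoromethyl group in the trifluoromethyl member, a 3-pyridyl ring in the 3-pyridyl member. The sulfine is the same small molecule in each: a methylene carbon, C9, doubly bonded to a positively charged sulfur, S1, which carries a negatively charged oxygen, O2. The alkene partner has a double bond between C8 and C3. C8 bears two methyl groups, and C3 bears one hydrogen and the changed group. In both members C9-C8 forms and O2-C3 forms, so the ends of the three-atom chain C9, S1, O2 join the two alkene carbons. C9-S1 drops to a single bond, and C8-C3 drops to a single bond. The changed group sits directly on a reacting atom, C3, which gains the bond to O2. In the 3-pyridyl member, its point of attachment is a ring carbon separated from the ring nitrogen by one ring carbon. Each product is a saturated five-membered ring running through C8, C9, S1, O2 and C3 in that order. It carries no formal charges, and C3 is a stereocentre as drawn.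

The numbers compared are electronic energies at B3LYP-D3(BJ)/def2-SVP; for either member a barrier is the height above the separated molecules; one set of geometries, from the gas phase, serves both media; two barriers that lie 1.0 kcal/mol or less apart count as too close to call.

In the gas phase, the trifluoromethyl member has a barrier of 12.3 kcal/mol and the 3-pyridyl member one of 10.5 kcal/mol; the 3-pyridyl member's is the lower by 1.8 kcal/mol.

The barriers in a conductor-like polarizable continuum model of toluene are 13.3 kcal/mol for the trifluoromethyl member and 10.9 kcal/mol for the 3-pyridyl member: the 3-pyridyl member has the lower barrier, by 2.4 kcal/mol.

Between the gas phase and the conductor-like model of toluene the two barriers move by +1.0 kcal/mol (the trifluoromethyl member) and +0.4 kcal/mol (the 3-pyridyl member); the gap, the 3-pyridyl member's barrier less the trifluoromethyl member's, goes from -1.8 kcal/mol to -2.4 kcal/mol: a move of 0.6 kcal/mol.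

Across 436 counted pairs of 356 reactions in this class, barriers move by 1.2 kcal/mol in the median, gaps by 0.3 kcal/mol, each taken without its sign; in eight of ten pairs the gap moves by 0.6 kcal/mol at most; the order that is called in the gas phase, in 297 pairs, stands in the conductor-like model of toluene in 272, is turned round in none and is too close to call in 25; this pair is among those counted.

If a further pair of this class is in question, carry the gap over from the gas phase to the conductor-like model of toluene unchanged and allow 0.6 kcal/mol, which covers eight cases of ten; a barrier by itself moves by 1.2 kcal/mol in the median, at least twice as far as a gap (0.3 kcal/mol); these numbers leave aside how near the continuum model comes to the truth.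

This pair's gap moves by 0.6 kcal/mol, within the allowance of 0.6 kcal/mol; the 3-pyridyl member has the lower barrier in the gas phase and in the conductor-like model of toluene alike: the order holds.

How often such an estimate holds was counted on some computed cases of the class; for further cases it may hold less often.

Oxidised sulfur needs a larger basis than def2-SVP. B3LYP-D3(BJ)/def2-SVP puts the gas-phase barriers too low: on the same geometries ωB97M-V/def2-TZVP gives 24.6 kcal/mol for the trifluoromethyl member and 22.5 kcal/mol for the 3-pyridyl member.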